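`[Rh+2:2]<-1<-2<-3<-4([O:4]C(=[O:5])C(C)(C)C)(<-[n:6]5c(OC)c(c(-c6ccc(Cl)cc6Cl)cc5-c5[cH:3]cc(OC)cc5)C#N)<-[c]5([c]4(C)[c-]1(C)[c]3([c]25C)C)C`

Begin with what stays the same on both sides of the step: N6 and O4 stay on Rh2, and the cyano group, the chlorine atoms and both methoxy groups keep their places. Now look at the step itself: `[Rh+2:2]<-1<-2<-3<-4([O:4]C(=[O:5])C(C)(C)C)(<-[n:6]5c(OC)c(c(-c6ccc(Cl)cc6Cl)cc5-c5[cH:3]cc(OC)cc5)C#N)<-[c]5([c]4(C)[c-]1(C)[c]3([c]25C)C)C>>[Rh+2:2]1<-2<-3<-4<-5(<-[c]6(C)[c]5([c]2([c]4(C)[c-]63C)C)C)(<-[n:6]2c(c(C#N)c(cc2-c2[c:3]1cc(OC)cc2)-c1c(cc(Cl)cc1)Cl)OC)<-[O:4]=C([OH:5])C(C)(C)C`. The drawing shows a metalation of an aromatic carbon by rhodium, with the proton passed to a bound carboxylate. As drawn, Rh2-C3 and H3-O5 form, and C3-H3 breaks. A neural network potential named OrbMol v2 provided both geometries and energies. What sits on the metal? At the start Rh2 holds pentamethylcyclopentadienyl and pivalate, and N6 of the pyridine sits there too. At the start C3 is within reach of Rh2, a contact that is not drawn. The start is the form with one carboxylate arm free, and the cost of getting there from the chelate is left out. The whole holds a single positive charge overall, and no counterion was included. A forecast came first, made from the structures, the kind of step and a remark on the starting form, with no number in hand.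

The forecaster judged the start well organised: with N6 on the metal, the pivalate held through O4 alone and C3 touching Rh2, the free oxygen O5 could swing towards H3 with little reorganisation, leaving a modest barrier. The forecaster reasoned that the pentamethylcyclopentadienyl ring was a strong donor, yet the cationic metal stayed electrophilic enough to polarise the C3-H3 bond, while pivalate served as a fairly strong internal base. The closing ring of Rh2, N6, the linking carbons and C3 seemed a favourable metallacycle. Against this the forecaster set the methoxy group beside N6, which crowded the metal, and the aryl group, which had to come nearly into the plane of the pyridine. The cyano-bearing pyridine looked like a weaker donor that left the metal slightly more electrophilic, and the aryl methoxy, meta to C3, seemed to matter little. The product gained a strong metal-aryl bond and kept pivalic acid on the metal through its carbonyl oxygen, probably with a hydrogen bond from O5-H3, which made the step look mildly downhill. At the saddle point the forecaster pictured Rh2-C3 almost formed and C3-H3 clearly stretched, with the proton about midway.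

Where does the proton stand in the calculation? C3-H3 moves from 1.09 Å at the start to 1.33 Å at the saddle, and H3-O5 is 1.33 Å at the transition state and 0.98 Å at the end. For C3-H3 in the transition structure the guess, 1.33 Å, equals what was computed. What about the metal and the aryl carbon? At the transition state Rh2-C3 measures 2.23 Å; it is 2.64 Å at the start and 2.03 Å at the end. The forecast of 2.20 Å for Rh2-C3 in the transition state proved 0.03 Å too short. The angle C3-H3-O5 measures 161° at the saddle. At the saddle point the angle N6-Rh2-C3 is 77°, at the end 78°, and the angle O4-Rh2-C3 measures 102° in the transition structure. At the start Rh2-O4 is 2.05 Å, at the saddle point 2.10 Å, at the end 2.17 Å.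

Then come the energies. OrbMol v2 was fitted to ωB97M-V/def2-TZVPD; a small network trained at that level on like steps corrected its electronic energies. What do they say? Values are gas-phase electronic energy, counted from the starting minimum. This step carries an activation barrier of 6.9 kcal/mol. The path was traced from a single starting conformer. The guess for the barrier, 9.0 kcal/mol, proved 2.1 kcal/mol too high. And the end? The second minimum sits 9.1 kcal/mol below the first. The guess of -5.0 kcal/mol for end minus start turned out 4.1 kcal/mol too high. One last note for you: zero-point energy is left out of the electronic energies, while a hydrogen moves in this step.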